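Notes to self, walking this step from the reactant end. At that end there are two separate molecules: `O[CH:4]=[O:6]` and `C/[N:2]=[CH:8]\[CH2:3]N`. The acid has a carbonyl carbon C4 doubly bonded to O6, and C4 also carries a hydroxyl group. The imine has N2 doubly bonded to C8, with a methyl group on N2. C8 is joined to C3, and C3 carries an amino group and the hydrogen H3 that matters here.

The product is `C[N:2]([CH:4](O)[OH:6])/[CH:8]=[CH:3]\N`. Reading the two ends against each other gives the list of changes. C4-N2 forms. O6-H3 forms. C3-H3 breaks. Around these, C4-O6 drops to a single bond, C8-C3 rises to a double bond, and N2-C8 drops to a single bond. So the carbonyl carbon ends up with two hydroxyl groups and a nitrogen, and the imine has turned into an enamine.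

Tracing the reacting atoms in order: N2, C8, C3, H3, O6, C4, and back to N2. That is a ring of six atoms at the transition state.

Questions to carry along the path. Where do the atoms stand at the start of the stretch in which the bonds change, and what is the energy there? Where on that stretch does the transition state lie? How high is the barrier? Does the hydrogen leave C3 and arrive on O6 in one motion, or in two separate events? And how do the three made and broken bonds look at the product end?

Conventions, so I do not trip over them later: energies are given in electronic energy at B3LYP-D3(BJ)/def2-SVP in the gas phase, unless something else is named, and a barrier is counted from the complex of the two partners. Also, charges are IAO charges and bond orders are Wiberg bond orders in the IAO basis.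

Start of the stretch. Things to look at: the gap between C4 and N2, the gap between O6 and H3, and the state of the bond from C3 to its hydrogen. In the calculation, at 1% of the stretch of the path in which the bonds change the electronic energy at B3LYP-D3(BJ)/def2-SVP in the gas phase is 17.2 kcal/mol above the complex of the two partners, with C4-N2 at 2.37 Å (bond order 0.05), O6-H3 at 2.01 Å (0.03), C3-H3 at 1.13 Å (0.87).

Next thing to look for is the top of the profile. On its place, the transition state lies at 41% of the stretch of the path in which the bonds change. Judging it another way, judged by how far the bond changes have come, the transition state is central. The climb to it comes out as a barrier in electronic energy above the complex of the two partners at B3LYP-D3(BJ)/def2-SVP in the gas phase that comes to 44.0 kcal/mol. A single-point check on the same geometries yields a barrier in electronic energy above the complex of the two partners at ωB97M-V/def2-TZVP//B3LYP-D3(BJ)/def2-SVP in the gas phase that comes to 47.4 kcal/mol.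

Now the hydrogen transfer. H3 is held by C3 at one end and by O6 at the other, and the question was whether the release and the capture are separate. The computed bond orders say that along the path C3-H3 and O6-H3 change together. On the overall form of the profile, the path has a single stage.

Last, the product end. Same three things to check as at the start: the contact from C4 to N2, the hydroxyl bond on O6, and the distance from C3 to the hydrogen it gave up. The optimised path shows that at 98% of the stretch of the path in which the bonds change the electronic energy at B3LYP-D3(BJ)/def2-SVP in the gas phase is 11.4 kcal/mol above the complex of the two partners, with C4-N2 at 1.48 Å (bond order 0.95), O6-H3 at 0.98 Å (0.81), C3-H3 at 2.12 Å (0.03).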